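`O=[N+]([O-])c1ccc([C@H:6]2[CH2:1][CH:2]=[N:5]2)cc1`

Which bonds have to change among C1, C2, N5 and C6 in `O=[N+]([O-])c1ccc([C@H:6]2[CH2:1][CH:2]=[N:5]2)cc1>>O=[N+]([O-])c1ccc(/[CH:6]=[N:5]/[CH:2]=[CH2:1])cc1`, and what barrier does the calculation give for this step?

As drawn, from left to right, this step is a four-electron ring opening of a 1-azetine.

C1-C6 breaks, C1-C2 rises to a double bond, N5-C6 rises to a double bond, and C2-N5 drops to a single bond. No bond forms between atoms that were unbonded in the reactant, and one bond breaks.

The reactant is a four-membered ring of three carbons and one nitrogen, with C6, C1, C2 and N5 in that order around it. C1 is a methylene carbon bonded to C6 and C2. C2 bears one hydrogen and carries the double bond of the ring, C2-N5. N5 has no hydrogen and no substituent, and its two neighbours are C2 and C6. C6 is the one ring atom with a substituent: beside its hydrogen it bears a phenyl ring with a nitro group in the para position. Its four neighbours are all different, and the drawing fixes its configuration. Neither the phenyl ring nor the nitro group has a bond on the list of changes, and the formal charges, plus on the nitro nitrogen and minus on one of its oxygens, stand there on both sides of the reaction.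

The product is an open chain with a methylene end at C1. C6 is a stereocentre no longer: it bears its hydrogen and the aryl group in a new imine unit, and the N5-C6 double bond is drawn E.

Electronic energies in the gas phase, barriers from the reactant at its lowest located minimum; both levels on geometries from B3LYP-D3(BJ)/def2-SVP.

This step's barrier is 26.4 kcal/mol at B3LYP/def2-SVP and 26.7 kcal/mol at B3LYP-D3(BJ)/def2-SVP: it moves by +0.3 kcal/mol.

That move has a median of -0.3 kcal/mol in its class (328 steps computed alike) and runs from -1.3 kcal/mol to +0.3 kcal/mol in eight of ten: this step lies at the upper edge of that span.

The class's median move, -0.3 kcal/mol, is small: what counts on a next step of this class computed alike is the allowance: the barrier at B3LYP/def2-SVP with the median added came within 1.0 kcal/mol of the barrier at B3LYP-D3(BJ)/def2-SVP in eight of ten or more of these steps.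

Held against this step: the sum, 26.1 kcal/mol, lies 0.6 kcal/mol from the barrier at B3LYP-D3(BJ)/def2-SVP, 26.7 kcal/mol: inside the allowance.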